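`[Cu:2]<-1([B:5]2OC(C)(C(C)(C)O2)C)(<-[P:1](c2ccccc2)(c2ccccc2)c2ccccc2)<-[CH:3](=[CH2:4]1)Cc1[nH]c(-c2ccccc2)c(n1)-c1ccccc1`

The organic partner is a terminal alkene, C3-C4, held side-on by Cu2, with a methylene link at C3 leading to a diphenylimidazole group; the same copper carries a pinacolboryl group through B5. The step carries this alkene complex to a copper alkyl, with Cu2 attached to C3: `[Cu:2]<-1([B:5]2OC(C)(C(C)(C)O2)C)(<-[P:1](c2ccccc2)(c2ccccc2)c2ccccc2)<-[CH:3](=[CH2:4]1)Cc1[nH]c(-c2ccccc2)c(n1)-c1ccccc1>>[Cu:2](<-[P:1](c1ccccc1)(c1ccccc1)c1ccccc1)[C@@H:3](Cc1nc(-c2ccccc2)c(-c2ccccc2)[nH]1)[CH2:4][B:5]1OC(C)(C)C(C)(O1)C`. The change drawn is an insertion of an alkene into a copper-boron bond that leaves copper on the inner carbon. As drawn, C4-B5 forms, and Cu2-B5 and Cu2-C4 break. In the starting complex Cu2 holds triphenylphosphine. OrbMol v2 (a neural network potential) produced both energies and geometries; OrbMol v2 was fitted to ωB97M-V/def2-TZVPD, and a small network trained at this level on similar steps corrected energies and geometries alike. All three points were computed with paired spins, as a singlet. The direction of addition was set by the drawing and not found by the calculation, and the direction with Cu2 on C4 is not told here. No other reactive group of the molecule was tried.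

The forecaster saw the structures, the type of step, the method and a remark on the start, but no number. The forecaster read the start as a trigonal plane around copper, with the phosphine, the side-on alkene and the boryl group, and it reasoned that an empty p orbital on boron, only partly filled by the ring oxygens, made B5 electrophilic toward the alkene while the Cu2-B5 bond stayed electron-rich and strongly donating. The forecaster expected an easy migration in which B5 slid onto the terminal carbon C4 as copper slipped toward the internal carbon C3. It judged triphenylphosphine a weaker donor than a carbene, leaving copper a little more electrophilic without greatly changing the barrier. It weighed the cost of placing copper on the more hindered carbon against the gain of bringing boron to the unhindered terminal end, which suited the bulky pinacol ring, and it expected no stabilisation from conjugation on this unactivated alkene. Counting from the bound alkene complex, it reasoned, the barrier included the loss of that hold and stayed moderate. It expected a clearly downhill step, with a strong carbon-boron bond and a linear phosphine copper alkyl replacing a weak copper-boron bond and the alkene pi bond, and it treated the diphenylimidazole arm as a spectator that perhaps added small dispersion contacts. From this exothermicity it placed the saddle early, with Cu2-B5 stretched only modestly, as boron still touched copper there.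

The measure is gas-phase electronic energy, from the starting form. The path crosses an 11.4 kcal/mol barrier. The path started from one starting conformer. The guess for the barrier, 11.5 kcal/mol, lay 0.1 kcal/mol too high. The electronic energies hold no zero-point energy. The end lies 20.8 kcal/mol below the start. The guess for end minus start, -20.0 kcal/mol, came out 0.8 kcal/mol too high. The profile also holds a return barrier of 32.2 kcal/mol.

The geometry of the metal centre begins with the boryl group. Cu2-B5 is 2.04 Å both in the reactant form and at the saddle point. For Cu2-B5 at the transition state the guess stood at 2.20 Å, 0.16 Å too long. The alkene carbons come next. Cu2-C4 is 1.98 Å at the saddle, against 2.09 Å in the reactant form and 3.04 Å in the product form. In the reactant form Cu2-C3 is 2.17 Å, at the transition state 2.01 Å, in the product form 1.97 Å. At the transition state C3-C4 is 1.47 Å; it is 1.37 Å in the reactant form and 1.56 Å in the product form. At the saddle point Cu2-P1 is 2.17 Å; it is 2.30 Å in the reactant form and 2.23 Å in the product form. In the product form C4-B5 stands at 1.55 Å. The saddle-point length of C4-B5 is left out, as the method fixes it less well.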